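What changes in this step, and how high is its barrier?

Begin with the groups on the reacting atoms, which the drawing gives directly: `C/[N:1]=[C:6](\c1ccoc1)[O:2][c:9]1ccccc1>>C[N:1]([C:6](c1ccoc1)=[O:2])[c:9]1ccccc1`. As drawn, from left to right, this step is a Chapman rearrangement.

The left side is a single molecule holding two rings, a furan ring and a phenyl ring, linked through C6 and O2. N1 carries a methyl group and is tied to C6 by a double bond. C6 has two further neighbours: O2 and the furan ring, a five-membered ring with one oxygen in it, attached through a ring carbon that has no bond to that ring oxygen. O2 has two single bonds, one to C6 and one to C9. C9 is a carbon of the unsubstituted phenyl ring, a six-membered ring, and it bears no hydrogen. The double bond has a fixed geometry as drawn: the methyl group on N1 stands opposite O2, on the same side as the furan ring. N1 and C9 are unbonded on the left, three bonds apart along the chain through C6 and O2.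

Going to the right side, C9-N1 forms and C9-O2 breaks, and the phenyl ring passes from oxygen to nitrogen. O2-C6 rises to a double bond, and C6-N1 drops to a single bond. The product is a tertiary amide: O2 is now a carbonyl oxygen, and N1 bears the methyl group, the phenyl ring and C6 through three single bonds.

Counted from the reactant at its lowest located minimum: electronic energies, gas phase, geometries from B3LYP-D3(BJ)/def2-SVP throughout. +0.2 kcal/mol: by so much this step's barrier moves from B3LYP/def2-SVP, 40.0 kcal/mol, to B3LYP-D3(BJ)/def2-SVP, 40.2 kcal/mol. Eight of ten of the 102 steps of its class computed alike show a move between -1.2 kcal/mol and +0.2 kcal/mol, with a median of -0.3 kcal/mol: this step lies at the upper edge of that span. The class's median move, -0.3 kcal/mol, is small: what counts on a next step of this class computed alike is the allowance: the barrier at B3LYP/def2-SVP with the median added came within 0.9 kcal/mol of the barrier at B3LYP-D3(BJ)/def2-SVP in eight of ten or more of these steps. Held against this step: the sum, 39.7 kcal/mol, lies 0.5 kcal/mol from the barrier at B3LYP-D3(BJ)/def2-SVP, 40.2 kcal/mol: inside the allowance.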